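`C[C:8]1(C)[C:1](=[O:6])[NH:5]1`

Question: what does exchanging the hydrogen on C8 for a methyl group do to the loss of carbon monoxide from a three-membered lactam ring?

Start with the drawn structures. The methyl member is `C[C:8]1(C)[C:1](=[O:6])[NH:5]1`, the hydrogen member is `C[CH:8]1[C:1](=[O:6])[NH:5]1`. In each, C8, C1 and N5 make up a ring of three atoms, and O6 is attached to C1 outside it. C8-C1 breaks and N5-C1 breaks, which frees C1 and O6 as `[C-]#[O+]`, with C1-O6 rising to a triple bond. What remains is an imine, in which C8-N5 rises to a double bond: `C[C:8](C)=[NH:5]` on one side, `[H]/[N:5]=[CH:8]\C` on the other. The varied group sits directly on C8, an atom that gives up one bond of the ring. C8 bears two methyl groups in the one case, one methyl group and one hydrogen in the other.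

From the structures alone, the forecaster reasoned that C8 would go from a tetrahedral ring carbon toward a planar imine carbon. It reasoned that some positive charge would develop on this carbon while the departing fragment took the electron pair. Two methyl groups were expected to support such a centre better than one methyl group and one hydrogen. The forecaster thought that the ketimine should be the better stabilised product, and that part of this would be felt on the way. It therefore expected the methyl member to have the lower barrier, by an amount it judged moderate, since the charge separation should stay incomplete.

For what follows, energies are given in electronic energy at ωB97M-V/def2-TZVP//B3LYP-D3(BJ)/def2-SVP in the gas phase, unless something else is named, and a barrier is counted from the minimum at the reactant end of the path. On the order of the two barriers, the blind forecast that the methyl member would have the lower barrier holds: the barrier in electronic energy above the minimum at the reactant end of the path at ωB97M-V/def2-TZVP//B3LYP-D3(BJ)/def2-SVP in the gas phase for the hydrogen member, 37.1 kcal/mol, is higher than that for the methyl member, 35.8 kcal/mol. Put as a difference, the barrier in electronic energy above the minimum at the reactant end of the path at ωB97M-V/def2-TZVP//B3LYP-D3(BJ)/def2-SVP in the gas phase of the methyl member lies 1.3 kcal/mol below that of the hydrogen member. The blind forecast of 3.0 kcal/mol for the gap by which the methyl member would lie below the other, both barriers taken in electronic energy above the minimum at the reactant end of the path at ωB97M-V/def2-TZVP//B3LYP-D3(BJ)/def2-SVP in the gas phase, came out 1.7 kcal/mol too large, which counts as a hit.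

Now the two transition states, for which bond orders are Wiberg bond orders in the IAO basis and charges are IAO charges, at B3LYP-D3(BJ)/def2-SVP. The varied group stands on C8. The bonds to ask about are C8-C1 and its partner N5-C1. In the calculation, at the transition state of the methyl member, N5-C1 is further along than C8-C1, and N5-C1 is further along than C8-C1 at the transition state of the hydrogen member. As to the place on the path, the transition state is early in both members. Set side by side, the two members are about the same in the share of its change in bond order that C8-C1 has made, the share of its change in bond order that N5-C1 has made, the charge on C1 and the charge on N5, all at the transition state. The atom that carries the group is a separate matter: the charge on C8 at the transition state of the methyl member, 0.18 e, is more positive than that at the transition state of the hydrogen member, 0.04 e. Where the step ends is the remaining point: the reaction energy in electronic energy between the minima at the two ends of the path at ωB97M-V/def2-TZVP//B3LYP-D3(BJ)/def2-SVP in the gas phase for the methyl member, -15.9 kcal/mol, is lower than that for the hydrogen member, -13.7 kcal/mol. At the level of the geometries themselves, the optimised structures yield a barrier for the methyl member of 37.1 kcal/mol in electronic energy above the minimum at the reactant end of the path at B3LYP-D3(BJ)/def2-SVP in the gas phase. Beside it stands a barrier for the hydrogen member of 38.0 kcal/mol in electronic energy above the minimum at the reactant end of the path at B3LYP-D3(BJ)/def2-SVP in the gas phase.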